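Have a look at the drawing with me: `C[C@:4]1(Br)[CH:9]=[CH:1][C:8]1=O>>C/[C:4](Br)=[CH:9]\[CH:1]=[C:8]=O`. On the left you have a four-membered ring with one carbonyl group in it. C4 carries a methyl group and a bromine. Its neighbour C8 is the carbonyl carbon, and C9 and C1 are the two ring carbons joined by the double bond.

What has to change? C8-C4 breaks, so the ring opens. C1-C9 drops to a single bond, C8-C1 rises to a double bond, and C9-C4 rises to a double bond. On the right you see an open chain, with the methyl group and the bromine still on C4 and the oxygen still on C8. As drawn, from left to right, this step is an electrocyclic ring opening of a cyclobutenone to a vinylketene.

Where was the saddle point found? Its geometry and those of the minima on both sides were optimised at B3LYP-D3(BJ)/def2-SVP, and every other level here is a single point on those geometries. So you have two questions to keep in mind. How high is the barrier at each level, and how far does the number differ from one level to the next?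

Now for the energies. What follows is electronic energy at B3LYP-D3(BJ)/def2-SVP in the gas phase, with each barrier counted from the reactant at its lowest located minimum, wherever nothing else is named. For this ring opening, the calculation arrives at a barrier of 26.1 kcal/mol above the reactant at its lowest located minimum, in electronic energy at B3LYP-D3(BJ)/def2-SVP in the gas phase. Which barrier comes from the first single point? There you have a barrier of 26.3 kcal/mol above the reactant at its lowest located minimum, in electronic energy at B3LYP/6-31G(d)//B3LYP-D3(BJ)/def2-SVP in the gas phase. And the second single point? It gives a barrier of 29.5 kcal/mol above the reactant at its lowest located minimum, in electronic energy at M06-2X/6-31G(d)//B3LYP-D3(BJ)/def2-SVP in the gas phase.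

Now take the two ends of the path, ring against open chain. You start from a reaction energy that comes to -5.2 kcal/mol between the reactant and the product, each at its lowest located minimum, in electronic energy at B3LYP-D3(BJ)/def2-SVP in the gas phase. Beside it you find a reaction energy that comes to -4.4 kcal/mol between the reactant and the product, each at its lowest located minimum, in electronic energy at B3LYP/6-31G(d)//B3LYP-D3(BJ)/def2-SVP in the gas phase. The third value is a reaction energy that comes to -1.9 kcal/mol between the reactant and the product, each at its lowest located minimum, in electronic energy at M06-2X/6-31G(d)//B3LYP-D3(BJ)/def2-SVP in the gas phase.

Back to the barriers: how far does each single point stand from the level of the geometry? From B3LYP-D3(BJ)/def2-SVP to B3LYP/6-31G(d)//B3LYP-D3(BJ)/def2-SVP the barrier, counted from the reactant at its lowest located minimum, moves by 0.2 kcal/mol: the two values count as about the same; both barriers are in electronic energy in the gas phase. Turning to the second single point, from B3LYP-D3(BJ)/def2-SVP to M06-2X/6-31G(d)//B3LYP-D3(BJ)/def2-SVP the barrier, counted from the reactant at its lowest located minimum, rises by 3.4 kcal/mol; both barriers are in electronic energy in the gas phase.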